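Take the bonds that have to be made and broken, and read them off `CC(=O)c1ccc([S@@:7](=O)[O:4][CH2:5][C:3]#[CH:9])cc1>>CC(=O)c1ccc([S@:7](=O)([CH:9]=[C:3]=[CH2:5])=[O:4])cc1`: C9-S7 forms and C5-O4 breaks. Where do you find these atoms in the reactant? O4 bridges S7 and C5, and C5 carries the alkyne through C3, with C9 at its terminus. Now look at the product. S7 holds C9, C3-C5 rises to a double bond, and O4-S7 rises to a double bond as well. C9-C3, drawn as a triple bond on the left, is drawn as a double bond on the right. As drawn, from left to right, this step is a [2,3] rearrangement of a propargyl sulfinate to an allenyl sulfone.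

At the saddle point the reacting atoms form a ring of five atoms. That saddle point and the minima on both sides were optimised at B3LYP-D3(BJ)/def2-SVP, and every other level here is a single point on those structures. So two questions are open. How high is the barrier, and how far does its number differ from level to level?

What follows is electronic energy at B3LYP-D3(BJ)/def2-SVP in the gas phase wherever nothing else is named, with each barrier counted from the reactant at its lowest located minimum. For the barrier, the calculation gives a 32.5 kcal/mol barrier in electronic energy above the reactant at its lowest located minimum at B3LYP-D3(BJ)/def2-SVP in the gas phase. The step as a whole comes to a -1.7 kcal/mol reaction energy in electronic energy between the separate, relaxed molecules of the two sides at B3LYP-D3(BJ)/def2-SVP in the gas phase.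

Start with the level that changes only the basis set. There you find a 29.4 kcal/mol barrier in electronic energy above the reactant at its lowest located minimum at B3LYP-D3(BJ)/6-31G(d)//B3LYP-D3(BJ)/def2-SVP in the gas phase. The reaction comes to a -7.2 kcal/mol reaction energy in electronic energy between the separate, relaxed molecules of the two sides at B3LYP-D3(BJ)/6-31G(d)//B3LYP-D3(BJ)/def2-SVP in the gas phase. Going from B3LYP-D3(BJ)/def2-SVP to B3LYP-D3(BJ)/6-31G(d)//B3LYP-D3(BJ)/def2-SVP, in electronic energy in the gas phase, lowers the barrier, counted from the reactant at its lowest located minimum, by 3.1 kcal/mol.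

What about the second functional, in its two basis sets? Next comes a 28.1 kcal/mol barrier in electronic energy above the reactant at its lowest located minimum at PBE0-D3(BJ)/def2-SVP//B3LYP-D3(BJ)/def2-SVP in the gas phase. Beside it stands a -5.6 kcal/mol reaction energy in electronic energy between the separate, relaxed molecules of the two sides at PBE0-D3(BJ)/def2-SVP//B3LYP-D3(BJ)/def2-SVP in the gas phase. Going from B3LYP-D3(BJ)/def2-SVP to PBE0-D3(BJ)/def2-SVP//B3LYP-D3(BJ)/def2-SVP, in electronic energy in the gas phase, lowers the barrier, counted from the reactant at its lowest located minimum, by 4.4 kcal/mol. Change the basis set, and the calculation yields a 21.5 kcal/mol barrier in electronic energy above the reactant at its lowest located minimum at PBE0-D3(BJ)/def2-TZVP//B3LYP-D3(BJ)/def2-SVP in the gas phase. For the reaction you read a -19.2 kcal/mol reaction energy in electronic energy between the separate, relaxed molecules of the two sides at PBE0-D3(BJ)/def2-TZVP//B3LYP-D3(BJ)/def2-SVP in the gas phase. Going from B3LYP-D3(BJ)/def2-SVP to PBE0-D3(BJ)/def2-TZVP//B3LYP-D3(BJ)/def2-SVP, in electronic energy in the gas phase, lowers the barrier, counted from the reactant at its lowest located minimum, by 11.0 kcal/mol.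

Which levels remain? The third functional, again in two basis sets. Here you meet a 33.8 kcal/mol barrier in electronic energy above the reactant at its lowest located minimum at ωB97X-D/def2-SVP//B3LYP-D3(BJ)/def2-SVP in the gas phase. The reaction stands at a -2.8 kcal/mol reaction energy in electronic energy between the separate, relaxed molecules of the two sides at ωB97X-D/def2-SVP//B3LYP-D3(BJ)/def2-SVP in the gas phase. Going from B3LYP-D3(BJ)/def2-SVP to ωB97X-D/def2-SVP//B3LYP-D3(BJ)/def2-SVP, in electronic energy in the gas phase, raises the barrier, counted from the reactant at its lowest located minimum, by 1.3 kcal/mol. The last level brings a 27.3 kcal/mol barrier in electronic energy above the reactant at its lowest located minimum at ωB97X-D/def2-TZVP//B3LYP-D3(BJ)/def2-SVP in the gas phase. With it comes a -16.9 kcal/mol reaction energy in electronic energy between the separate, relaxed molecules of the two sides at ωB97X-D/def2-TZVP//B3LYP-D3(BJ)/def2-SVP in the gas phase. Going from B3LYP-D3(BJ)/def2-SVP to ωB97X-D/def2-TZVP//B3LYP-D3(BJ)/def2-SVP, in electronic energy in the gas phase, lowers the barrier, counted from the reactant at its lowest located minimum, by 5.2 kcal/mol.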